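What sits on the reacting atoms in `CC[N-:4]/[N+:3](C)=[N:2]/C.CO[C:1]#[CH:8]>>CC[N:4]1[N:3](C)[N:2](C)[C:1](OC)=[CH:8]1`? The anionic N4 carries an ethyl group, the cationic N3 next to it carries a methyl group, and the far end N2 carries another methyl group. On the alkyne, C1 bears a methoxy group and C8 bears a lone hydrogen. The step drawn here, read from left to right, is a 1,3-dipolar cycloaddition of an azimine to an alkyne. Two bonds must form, N2-C1 and N4-C8, and N2-N3 drops to a single bond. The five atoms N2, N3, N4, C8 and C1 make up the ring of the product, with a double bond left between C1 and C8.

What might the structures alone lead one to think? One would expect the methoxy group to make C1 electrophilic toward N2, which should speed the bonding there. The forecaster reasoned that the alkyl groups on the nitrogens would be too small to hinder the approach. It thought the azimine's intrinsic reactivity would make up for a poor orbital match, and that bending the linear alkyne would be cheap. Two new bonds from nitrogen to carbon should replace one alkyne pi bond and the delocalization of the dipole. Repulsion between lone pairs on the three adjacent nitrogens would take some of that back, but the forecaster reasoned that energy would still be released on balance.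

Before any number can mean anything, its terms have to be fixed. What follows is electronic energy at ωB97M-V/def2-TZVP on geometries from B3LYP-D3(BJ)/def2-SVP in the gas phase wherever nothing else is named, with each barrier counted from the separated molecules. So how high is the saddle point? The calculation yields a barrier in electronic energy above the separated molecules at ωB97M-V/def2-TZVP//B3LYP-D3(BJ)/def2-SVP in the gas phase that comes to 24.4 kcal/mol. The blind forecast of 13.0 kcal/mol for the barrier in electronic energy above the separated molecules at ωB97M-V/def2-TZVP//B3LYP-D3(BJ)/def2-SVP in the gas phase came out 11.4 kcal/mol too low.

From where else can the count begin? The two molecules also form a complex at the reactant end of the path, and that minimum offers a barrier in electronic energy above the complex of the two partners at ωB97M-V/def2-TZVP//B3LYP-D3(BJ)/def2-SVP in the gas phase that comes to 18.1 kcal/mol. How far apart do the two zeros lie on the level used for the geometries? Counted from the complex of the two partners the barrier in electronic energy at B3LYP-D3(BJ)/def2-SVP in the gas phase is 4.0 kcal/mol lower than counted from the separated molecules. Keep basis-set superposition in mind: with a double-zeta basis, partners that sit close use each other's basis functions, so the complex and the saddle point both come out a few kcal/mol too low relative to the separated molecules.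

What happens when the structures stay and the method changes? With the saddle point and the minima on both sides kept as optimised at B3LYP-D3(BJ)/def2-SVP, the barrier in electronic energy above the separated molecules in the gas phase comes to 20.1 kcal/mol at B3LYP-D3(BJ)/def2-SVP, 23.5 kcal/mol at B3LYP-D3(BJ)/def2-TZVP, 22.2 kcal/mol at PBE0-D3(BJ)/def2-TZVP, 23.5 kcal/mol at ωB97X-D/def2-SVP and 24.4 kcal/mol at ωB97M-V/def2-TZVP. One comparison keeps the functional: in electronic energy in the gas phase, the change from B3LYP-D3(BJ)/def2-SVP to B3LYP-D3(BJ)/def2-TZVP//B3LYP-D3(BJ)/def2-SVP raises the barrier, counted from the separated molecules, by 3.4 kcal/mol. Another keeps the basis set: in electronic energy in the gas phase, the change from B3LYP-D3(BJ)/def2-SVP to ωB97X-D/def2-SVP//B3LYP-D3(BJ)/def2-SVP raises the barrier, counted from the separated molecules, by 3.4 kcal/mol. A third changes both: in electronic energy in the gas phase, the change from B3LYP-D3(BJ)/def2-SVP to PBE0-D3(BJ)/def2-TZVP//B3LYP-D3(BJ)/def2-SVP raises the barrier, counted from the separated molecules, by 2.1 kcal/mol.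

Does a surrounding continuum change the picture? Going from the gas phase to a conductor-like polarizable continuum model of toluene at B3LYP-D3(BJ)/def2-SVP, in electronic energy, moves the barrier, counted from the separated molecules, by 0.1 kcal/mol, which counts as about the same, and going from the gas phase to the SMD (solvation model based on density) continuum model of toluene at B3LYP-D3(BJ)/def2-SVP, in electronic energy, moves the barrier, counted from the separated molecules, by 0.5 kcal/mol, which counts as about the same. Going from the gas phase to a conductor-like polarizable continuum model of acetonitrile at B3LYP-D3(BJ)/def2-SVP, in electronic energy, moves the barrier, counted from the separated molecules, by 0.4 kcal/mol, which counts as about the same, while going from the gas phase to the SMD (solvation model based on density) continuum model of acetonitrile at B3LYP-D3(BJ)/def2-SVP, in electronic energy, lowers the barrier, counted from the separated molecules, by 1.4 kcal/mol.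

Where does the step lead? The path closes with a -54.6 kcal/mol reaction energy in electronic energy between the minima at the two ends of the path at ωB97M-V/def2-TZVP//B3LYP-D3(BJ)/def2-SVP in the gas phase. The geometry's own level has a -51.1 kcal/mol reaction energy in electronic energy between the minima at the two ends of the path at B3LYP-D3(BJ)/def2-SVP in the gas phase. The two sides as free molecules show a -63.3 kcal/mol reaction energy in electronic energy between the separate, relaxed molecules of the two sides at ωB97M-V/def2-TZVP//B3LYP-D3(BJ)/def2-SVP in the gas phase. The blind forecast of -58.0 kcal/mol for the reaction energy in electronic energy between the separate, relaxed molecules of the two sides at ωB97M-V/def2-TZVP//B3LYP-D3(BJ)/def2-SVP in the gas phase came out 5.3 kcal/mol too high.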